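`CCC[C:3](=[O:6])[CH2:7][SiH:4](C)C`

A: C3 carries a propyl chain and the carbonyl oxygen O6, and its other neighbour is the methylene carbon C7. C7 in turn holds Si4, which bears a hydrogen and two methyl groups.

B: And the step as drawn?

A: The step is drawn as `CCC[C:3](=[O:6])[CH2:7][SiH:4](C)C>>CCC[C:3]([O:6][SiH:4](C)C)=[CH2:7]`. As drawn, from left to right, this step is a 1,3-shift of a silyl group from carbon to oxygen.

B: Which bonds are involved?

A: Si4-O6 forms and Si4-C7 breaks. C3-O6 drops to a single bond, and C7-C3 rises to a double bond.

B: What would one expect from the structures alone?

A: The forecaster judged that the affinity of silicon for oxygen would help the step along. It reasoned that silicon would readily expand its coordination. It thought the barrier would be that of a thermal process and not of a high-energy one.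

B: And the sequence of events?

A: The forecaster reasoned that O6 would reach Si4 first, and that Si4-C7 would break only afterward. The forecaster pictured one transition state with two discernible stages on the path, bond formation and then bond cleavage.

B: Where would that transition state sit?

A: The forecaster concluded that it would be central, with the strong silicon-oxygen bond pulling it forward and the small ring keeping it from being very early.

B: Then let us walk the path in the calculation.

A: The level is B3LYP-D3(BJ)/def2-SVP in the gas phase and the energies are given in electronic energy, unless something else is named; a barrier is counted from the minimum at the reactant end of the path. Bond orders are Wiberg bond orders in the IAO basis.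

B: Where do O6 and C7 stand relative to Si4 on the climb?

A: Looking at Si4, 23% into the stretch of the path in which the bonds change, the electronic energy at B3LYP-D3(BJ)/def2-SVP in the gas phase stands at 22.5 kcal/mol above the minimum at the reactant end of the path; Si4-O6 is 2.23 Å long (bond order 0.17), Si4-C7 is 2.01 Å long (0.74).

B: Where does the transition state lie?

A: The transition state comes at 55% of the stretch of the path in which the bonds change. The blind forecast that the transition state would be central holds: the two forming and breaking bonds have made 55% of their change in bond order at the transition state, on average: by that measure (under 40% early, over 60% late) it is central; where it lies on the way, in per cent of the stretch, is another measure.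

B: Do Si4-O6 and Si4-C7 change together or one after the other?

A: Si4-O6 reaches half of its change at 52% of the stretch of the path in which the bonds change, and Si4-C7 reaches half of its change at 53% of that stretch. Si4-C7 and Si4-O6 are about equally far along at the transition state. Concerning the sequence, the blind forecast that Si4-O6 would change before Si4-C7 along the path stays open: the calculation does not settle it.

B: What is the shape of the path overall?

A: The forecast that the path would run in two stages does not hold: the path runs in one stage.

B: How high is the summit?

A: Recomputed on these geometries, the path has a barrier of 30.7 kcal/mol in electronic energy above the minimum at the reactant end of the path at ωB97M-V/def2-TZVP//B3LYP-D3(BJ)/def2-SVP in the gas phase. On the path itself the summit stands as a barrier of 34.5 kcal/mol in electronic energy above the minimum at the reactant end of the path at B3LYP-D3(BJ)/def2-SVP in the gas phase. The blind forecast of 28.0 kcal/mol for the barrier in electronic energy above the minimum at the reactant end of the path at B3LYP-D3(BJ)/def2-SVP in the gas phase came out 6.5 kcal/mol too low.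

B: What do Si4-O6 and Si4-C7 look like beyond the transition state?

A: 75% into the stretch of the path in which the bonds change, the electronic energy at B3LYP-D3(BJ)/def2-SVP in the gas phase stands at 28.7 kcal/mol above the minimum at the reactant end of the path; Si4-O6 is 1.84 Å long (bond order 0.59), Si4-C7 is 2.50 Å long (0.15). At 75% of that stretch the path is not yet at its end: the energy there lies 35.4 kcal/mol above the minimum at the product end of the path. The calculation gives a reaction energy of -6.7 kcal/mol in electronic energy between the minima at the two ends of the path at B3LYP-D3(BJ)/def2-SVP in the gas phase.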